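`O=[C:6]=[CH:3]Cl.ClC=[C:1]=[O:7]`

One chlorine atom and one hydrogen atom sit on C3, a reacting carbon of the molecule `O=[C:6]=[CH:3]Cl`. Its neighbour C6 is the central carbon of the cumulated chain, and it carries an oxygen on its far side. The other molecule, `ClC=[C:1]=[O:7]`, is the same compound, chloroketene, with different atoms labelled. Its reacting atoms are the central carbon C1 and the terminal oxygen O7, which is doubly bonded to C1. The chlorine atom of this molecule stands next to the reacting atoms, on the unlabelled carbon that is doubly bonded to C1, and that carbon also bears a hydrogen. One chlorine therefore sits directly on a reacting atom, and the other sits one atom away from one.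

The whole change is drawn as `O=[C:6]=[CH:3]Cl.ClC=[C:1]=[O:7]>>O=[C:6]1[C@@H:3](Cl)/[C:1](=C\Cl)[O:7]1`. The new bond C3-C1 forms between the chlorine-bearing carbon of one molecule and the central carbon of the other. The new bond C6-O7 forms between the central carbon of the one and the oxygen of the other. C3-C6 drops to a single bond, and C1-O7 drops to a single bond.

The product is `O=[C:6]1[C@@H:3](Cl)/[C:1](=C\Cl)[O:7]1`. Its ring has four members, three carbons and one oxygen. Going round it, one passes C6, C3, C1 and O7, then returns to C6. C6 keeps its outer oxygen and is now bonded to the ring oxygen O7, so the ring is a cyclic ester. The chlorine and hydrogen of C3 stay on that atom, now a saturated ring carbon. The second chlorine stays on its carbon, which now lies outside the ring and remains doubly bonded to C1.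

As drawn, this reaction is a [2+2] cycloaddition of two ketenes to a 4-alkylidene beta-lactone (the diketene type); a card of that class is counted over 47 such reactions that we have computed ourselves, each with a path that joins its two ends; all of them pair two ketenes with at most one group each, and have a halogen as their varied group. At ωB97M-V/def2-TZVP//B3LYP-D3(BJ)/def2-SVP in the gas phase, all energies are electronic; a barrier counts from the separated molecules. The card's median barrier is 13.7 kcal/mol, and eight of ten of its barriers lie between 9.3 kcal/mol and 18.6 kcal/mol. As an estimate for a member left out, the median of the others has a mean absolute error of 2.9 kcal/mol; for 40% of the members it lies within two kcal/mol. Made without this reaction, the estimate is 13.6 kcal/mol. Its calculated barrier is 16.1 kcal/mol. Against the card's middle eight tenths this barrier lies inside the span. The estimate missed by 2.5 kcal/mol, too low; that is about as large as the card's mean error of 2.9 kcal/mol. At the saddle point, for C3-C1 eight of ten of the card's reactions have 1.64 Å to 1.92 Å, the card estimates 1.78 Å, and the calculation gives 1.92 Å; for C6-O7 eight of ten of the card's reactions have 2.35 Å to 2.60 Å, the card estimates 2.45 Å, and the calculation gives 2.32 Å. The saddle point is early, judged by how far the bond changes have come.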